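Which groups sit on or next to the reacting atoms of `[CH2:9]=[CH:8][CH:6]=[CH2:5].C1CC[C:3](=[S:1])C1>>C1CC[C:3]2(C1)[CH2:9][CH:8]=[CH:6][CH2:5][S:1]2`?

The step drawn here, read from left to right, is a hetero-Diels-Alder reaction of a diene with a thiocarbonyl compound.

On the diene `[CH2:9]=[CH:8][CH:6]=[CH2:5]`, the reacting atoms C9 and C5 are its methylene ends and carry only hydrogens. Their neighbours C8 and C6 each bear one hydrogen. In the thiocarbonyl compound `[S:1]=[C:3]1CCCC1`, S1 is terminal, bonded to C3 alone. C3 bears no hydrogen: it is a member of a five-membered carbon ring, with a ring methylene group on either side.

Which bonds change? C9-C3 forms and C5-S1 forms, joining the methylene ends of the diene to the carbon and the sulfur of the thiocarbonyl group. C3-S1 drops to a single bond. C9-C8 drops to a single bond, C6-C5 drops to a single bond, and C8-C6 rises to a double bond.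

What is new in the product `[CH:6]1=[CH:8][CH2:9][C:3]2(CCCC2)[S:1][CH2:5]1`? It has a six-membered ring of one sulfur and five carbons. C3 is now a spiro centre, shared with the five-membered ring, and S1 now bears two carbons.

Electronic energies in the gas phase, barriers from the separated molecules; both levels on geometries from B3LYP-D3(BJ)/def2-SVP. 15.4 kcal/mol at M06-2X/def2-TZVP, 16.6 kcal/mol at ωB97M-V/def2-TZVP: this step's barrier moves by +1.2 kcal/mol between the two. Computed alike, 148 steps of its class show a median move of +0.6 kcal/mol; eight of ten are found in the span from -0.5 kcal/mol to +1.2 kcal/mol: this step lies at the upper edge of that span. In size the class's median move, +0.6 kcal/mol, stays under the allowance, so the allowance matters more; take what M06-2X/def2-TZVP gives for the barrier of a next step computed alike, add the class's median, and the result estimates the ωB97M-V/def2-TZVP barrier within an allowance of 1.1 kcal/mol: eight of ten or more of the counted steps lay inside. With nothing added this step's barriers at M06-2X/def2-TZVP and at ωB97M-V/def2-TZVP lie 1.2 kcal/mol apart; with the median added the sum reads 16.0 kcal/mol and misses by 0.6 kcal/mol: within the allowance. This step does not belong to the 148 steps counted.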